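The case under discussion is `[CH:5]#[N+:3][CH2-:6].C[C:2](C)=[N:1]CC#N>>C[C:2]1(C)[CH:5]=[N:3][CH2:6][N:1]1CC#N`, and its frontier orbitals are where the discussion begins: partner A is `[CH:5]#[N+:3][CH2-:6]`, which bears N3, C5 and C6, and partner B is `C[C:2](C)=[N:1]CC#N`, which bears N1 and C2. Among the occupied and empty levels, partner A has the HOMO of partner A at -5.8 eV at B3LYP-D3(BJ)/def2-SVP and the LUMO of partner A at -0.5 eV at B3LYP-D3(BJ)/def2-SVP. Partner B has the HOMO of partner B at -7.1 eV at B3LYP-D3(BJ)/def2-SVP and the LUMO of partner B at -0.6 eV at B3LYP-D3(BJ)/def2-SVP. Two pairings of an occupied with an empty orbital are open between these molecules, and the question is which of them spans the narrower gap. The gap from the HOMO of partner A to the LUMO of partner B at B3LYP-D3(BJ)/def2-SVP, 5.2 eV, is smaller than the gap from the HOMO of partner B to the LUMO of partner A at B3LYP-D3(BJ)/def2-SVP, 6.7 eV. These levels belong to the separate molecules, and the direction of any electron flow remains a question for the transition state.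

The step drawn here, read from left to right, is a 1,3-dipolar cycloaddition of a nitrile ylide to an imine.

Read from the drawn structures, the step asks for two new bonds, C5-C2 and C6-N1. C2-N1 drops to a single bond, and N3-C5 drops from a triple to a double bond. N3-C6 is drawn single on both sides, so the drawing alone leaves its bond order open. C2 carries two methyl groups, and N1 carries a methylene group with the cyano group on it. C5 bears one hydrogen, and C6 is a methylene end. The ring of the product has five members, two of them nitrogen. How long are the new contacts at the saddle point, how far has each bond come, and does the path run through one stage or several?

The optimised saddle point has lengths of 2.19 Å for C5-C2 and 2.43 Å for C6-N1 at the transition state. Against these stand C5-C2 at 1.52 Å at the product end of the path and C6-N1 at 1.46 Å. Lengths alone give no measure of bonding, and so the bond orders come next. The charges are IAO charges and the bond orders are of Wiberg's kind, in the IAO basis, at B3LYP-D3(BJ)/def2-SVP. In these terms the saddle point carries a C5-C2 bond order of 0.33 at the transition state and a C6-N1 bond order of 0.22. Alongside them come a C2-N1 bond order of 1.56 and an N3-C6 bond order of 1.53. How far has each new bond come on its way? C5-C2 has covered 34% of the way to its product bond order, and C6-N1 has covered 22% of the way to its product bond order. On average the two forming bonds stand at 28% of their change in bond order, and the calculation assigns a synchronicity of 0.79 at the transition state. This is an early transition state, and along the path the bonds change in one stage.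

Which partner gives up electrons on the way to this point, and how many? Partner A has given up 0.19 e of charge at the transition state, and partner B has taken up 0.19 e of charge at the transition state. At the level of single atoms, the carbon end of partner A shows -0.24 e on C5 at the reactant end of the path beside -0.11 e on C5 at the transition state. On the other side stand -0.31 e on N1 at the reactant end of the path and -0.37 e on N1 at the transition state.

Energy is the remaining question: what does it cost to bend each partner into shape, what is returned, and how high is the barrier? Energies are given in electronic energy at M06-2X/def2-TZVP//B3LYP-D3(BJ)/def2-SVP in the gas phase, unless something else is named, and a barrier is counted from the separated molecules. For the bending and the contact between the partners, the 12.4 kcal/mol of electronic energy to distort partner A, the 8.7 kcal/mol of electronic energy to distort partner B and the electronic interaction energy of -17.9 kcal/mol between them add up to the barrier of 3.2 kcal/mol in electronic energy above the separated molecules at B3LYP-D3(BJ)/def2-SVP in the gas phase. For the height itself, the calculation gives a barrier of 6.4 kcal/mol in electronic energy above the separated molecules at M06-2X/def2-TZVP//B3LYP-D3(BJ)/def2-SVP in the gas phase. Where does the step end? The path closes with a reaction energy in electronic energy between the separate, relaxed molecules of the two sides at M06-2X/def2-TZVP//B3LYP-D3(BJ)/def2-SVP in the gas phase that comes to -62.2 kcal/mol.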